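`c1ccc(/[CH:2]=[CH:3]/[CH2:8][O:9][C:4]#[N:6])cc1>>c1ccc([C@H:2]([N:6]=[C:4]=[O:9])[CH:3]=[CH2:8])cc1`

`COC/[CH:2]=[CH:3]/[CH2:8][O:9][C:4]#[N:6]>>COC[C@H:2]([CH:3]=[CH2:8])[N:6]=[C:4]=[O:9]`

The pair shown is made of two reactions of a single class: from left to right as drawn, a [3,3]-sigmatropic rearrangement of an allylic cyanate or thiocyanate to an isocyanate or isothiocyanate each time.

The single change between the two structures is the group on C2: a phenyl group in the phenyl member, a methoxymethyl group in the methoxymethyl member. On the left-hand side of each reaction stands the allylic cyanate: C2 and C3 are joined by a double bond, C3 carries the methylene carbon C8, C8 is bonded to O9, and O9 is bonded to C4, which is triply bonded to N6. On the right-hand side stands the isocyanate, with N6 on C2 and with C3 and C8 as a terminal vinyl group on C2. The right-hand side has the new bond N6-C2, and O9-C8 is gone. C8-C3 rises to a double bond, C4-O9 rises to a double bond, C3-C2 drops to a single bond, and N6-C4 drops to a double bond. The varied group sits directly on C2, an atom whose bonds change, on both sides: C2 is an alkene carbon on the left-hand side and a saturated carbon on the right-hand side. The atom of the group bonded to C2 is a ring carbon in the phenyl member and a methylene carbon, bearing the ether oxygen, in the methoxymethyl member.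

The level B3LYP-D3(BJ)/def2-SVP and the gas phase are common to the four reaction energies; neither kind of energy has structures of its own: structures and harmonic frequencies are those of B3LYP-D3(BJ)/def2-SVP; for both members the reaction energy is taken between the reactant and the product, each at its lowest located minimum, right-hand side less left-hand side; two reaction energies within 1.0 kcal/mol of each other are too close to call; otherwise the more negative one is named as the lower; in the free energies the temperature is 298.15 K and each molecule is an ideal gas at 1 atm. In electronic energy the reaction energy of the phenyl member is -25.9 kcal/mol and that of the methoxymethyl member -30.4 kcal/mol: the methoxymethyl member is lower in reaction energy by 4.5 kcal/mol. For the reaction energy in free energy the calculation returns -26.2 kcal/mol for the phenyl member and -30.3 kcal/mol for the methoxymethyl member, so that the methoxymethyl member lies 4.1 kcal/mol lower. The difference, the methoxymethyl member's reaction energy less the phenyl member's, is what a formal exchange would cost or give: the methoxymethyl member's reaction forwards together with the phenyl member's backwards. The shifts from electronic energy to free energy are -0.3 kcal/mol (the phenyl member) and +0.1 kcal/mol (the methoxymethyl member); that takes the difference from -4.5 kcal/mol to -4.1 kcal/mol: a change of 0.4 kcal/mol. Within the class (205 counted pairs from 147 reactions), one reaction energy shifts by 0.6 kcal/mol and a pair's difference by 0.7 kcal/mol (median sizes); in eight pairs out of ten the difference changes by 1.3 kcal/mol at most; a lower member is named in electronic energy in 151 pairs; in free energy that member stays lower in 121, gives way in none, and the call is too close in 30; that count includes this pair. Given a further pair from this class, carry the difference in electronic energy over unchanged; eight times out of ten the difference in free energy lies within 1.3 kcal/mol of that; the lower member stays the lower in 121 of 151 pairs that can be ranked; here the difference is no steadier than a single reaction energy, whose median shift is 0.6 kcal/mol against 0.7 kcal/mol; the 1.3 kcal/mol reflects how the differences scatter, not how accurate the harmonic treatment is. Carried over unchanged, this pair's difference would be off by 0.4 kcal/mol, within the 1.3 kcal/mol allowed; the ranking is the same both times: the methoxymethyl member lies lower in electronic energy and in free energy.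

How often such an estimate holds was counted on some computed cases of the class; for further cases it may hold less often.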